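`C[B:3](C)[O:4][C:8](c1ccc(C#N)cc1)=[CH2:2].[CH2:6]=[O:1]`

Look at the ring of six atoms in which the bonds change, and walk round it with me: C2, C6, O1, B3, O4, C8, then back to C2. The step as drawn is `C[B:3](C)[O:4][C:8](c1ccc(C#N)cc1)=[CH2:2].[CH2:6]=[O:1]>>C[B:3](C)[O:1][CH2:6][CH2:2][C:8](c1ccc(C#N)cc1)=[O:4]`. The step drawn here, read from left to right, is an aldol addition of a boron enolate to an aldehyde over a ring of six in which boron passes from the enolate's oxygen to the aldehyde's. Partner A is `[CH2:2]=[C:8]([O:4][B:3](C)C)c1ccc(C#N)cc1`, which bears C2, B3, O4 and C8, and partner B is `[CH2:6]=[O:1]`, which bears O1 and C6.

What has to happen on this ring? C2-C6 forms, B3-O1 forms, and O4-B3 breaks. C2-C8 drops to a single bond, O1-C6 drops to a single bond, and C8-O4 rises to a double bond. What sits on these atoms? C8 carries a benzene ring with a cyano group opposite C8, B3 carries two methyl groups, and C2 and C6 each carry two hydrogens. So you have three questions to keep in mind. Which of the two new bonds has come further at the transition state? Which partner gives electrons? And what does it cost to bend each partner into shape?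

Begin with the geometry. The optimised structure has C2-C6 at 2.64 Å and B3-O1 at 1.67 Å and O4-B3 at 1.48 Å at the transition state. What motion carries it across? It has a single imaginary frequency of 100i cm-1, and of the stretching of the three forming and breaking bonds in the imaginary mode, C2-C6 makes up 92%.

To say how far a bond has come, you need a scale: bond orders are Wiberg bond orders in the IAO basis and charges are IAO charges, at B3LYP-D3(BJ)/def2-SVP. For the carbon-carbon bond, C2-C6 stands at 14% of its change in bond order at the transition state. On boron, B3-O1 stands at 44% of its change in bond order, and O4-B3 stands at 25% of its change in bond order. So which new bond has come further? B3-O1 is further along than C2-C6 at the transition state. And where does the structure lie between reactant and product? On average the three forming and breaking bonds stand at 28% of their change in bond order at the transition state, and the transition state is early.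

Who gives electrons? Partner B has given up 0.20 e of charge at the transition state, and partner A has taken up 0.20 e of charge at the transition state.

Now we turn to energies, where the level is ωB97M-V/def2-TZVP//B3LYP-D3(BJ)/def2-SVP in the gas phase, the energies are given in electronic energy and a barrier is counted from the separated molecules, unless something else is named. What does the bending cost? The electronic distortion energy of partner A at B3LYP-D3(BJ)/def2-SVP in the gas phase, 23.9 kcal/mol, is larger than that of partner B, 1.9 kcal/mol. Against that stands an electronic interaction energy of -29.2 kcal/mol between the two distorted partners at the transition state at B3LYP-D3(BJ)/def2-SVP in the gas phase.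

How high is the climb? The calculation gives a barrier that comes to 0.5 kcal/mol above the separated molecules, in electronic energy at ωB97M-V/def2-TZVP//B3LYP-D3(BJ)/def2-SVP in the gas phase. A second count of the same saddle point is a barrier that comes to 5.7 kcal/mol above the complex of the two partners, in electronic energy at ωB97M-V/def2-TZVP//B3LYP-D3(BJ)/def2-SVP in the gas phase. And where does the step end? It ends with a -34.2 kcal/mol reaction energy between the separate, relaxed molecules of the two sides, in electronic energy at ωB97M-V/def2-TZVP//B3LYP-D3(BJ)/def2-SVP in the gas phase.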